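Which bonds have to be made and broken in `C[C:9]#[N+:5][S-:6].CCO[CH:2]=[C:7](C)C>>CCO[C@@H:2]1[S:6][N:5]=[C:9](C)[C:7]1(C)C`, and what barrier does the calculation give for this step?

As drawn, from left to right, this step is a 1,3-dipolar cycloaddition of a nitrile sulfide to an alkene.

Two bonds have to be made: C9-C7 and S6-C2. Nothing has to be broken outright; the other two changes are changes of bond order. C9-N5, drawn as a triple bond in the reactant, drops to a double bond, and C7-C2, the double bond of the alkene, drops to a single bond.

The nitrile sulfide `C[C:9]#[N+:5][S-:6]` is an open chain of C9, N5 and S6. C9 carries a methyl group, N5 bears the formal positive charge and S6 the formal negative charge. The two ends of this chain, C9 and S6, are the atoms that take up new bonds, while the central N5 gains no new partner. The alkene `CCO[CH:2]=[C:7](C)C` has two different ends. C2 carries an ethoxy group through its oxygen and one hydrogen, and C7 carries two methyl groups and no hydrogen. As drawn, S6 pairs with the ethoxy-bearing C2, and C9 pairs with the dimethyl-bearing C7.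

New in the product `CCO[C@@H:2]1[S:6][N:5]=[C:9](C)[C:7]1(C)C` is a neutral five-membered ring of S6, N5, C9, C7 and C2, with both formal charges gone. C2 now bears the ethoxy group, its hydrogen and S6, and is drawn with a defined configuration. C7 is a carbon with four carbon neighbours, and C9 holds its methyl group beside the double bond to N5.

Geometries from B3LYP-D3(BJ)/def2-SVP; on them electronic energies in the gas phase, barriers from the separated molecules.

12.5 kcal/mol at M06-2X/def2-TZVP, 11.2 kcal/mol at ωB97M-V/def2-TZVP: this step's barrier moves by -1.3 kcal/mol between the two.

Eight of ten of the 462 steps of its class computed alike show a move between -2.1 kcal/mol and -0.9 kcal/mol, with a median of -1.4 kcal/mol: this step lies inside that span.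

A next step of this class computed alike: its barrier at M06-2X/def2-TZVP plus the class's median, give or take 0.7 kcal/mol, is what to expect at ωB97M-V/def2-TZVP: it held in eight of ten or more of these steps.

For this step the sum is 11.1 kcal/mol and the barrier at ωB97M-V/def2-TZVP 11.2 kcal/mol: 0.1 kcal/mol apart, within the allowance; without the median added the miss is 1.3 kcal/mol; this step is itself among the 462 steps counted.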